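Here is what the forecaster had in front of it, and we copy it onto the board: `C/[N:8]=[CH:4]/[CH:1]=[C:7](/c1cccc(Cl)c1)[CH3:5]>>C[NH:8]/[CH:4]=[CH:1]\[C:7](c1cccc(Cl)c1)=[CH2:5]`.

The forecaster thought of a hydrogen carried across a conjugated chain, from the methyl carbon C5 to the imine nitrogen N8, with the double bonds walking one position along that chain.

As drawn, from left to right, this step is a [1,5] sigmatropic shift of hydrogen from a methyl group, cis to the imine carbon and facing the lone pair of nitrogen, to the nitrogen of a 1-azadiene, giving a dienamine.

Let us read the drawing slowly, atom by atom. C5 is attached to C7, and C7 also carries the chlorophenyl ring. C7 is joined to C1, C1 to C4, and C4 to N8, which bears its own methyl group. On the right of the arrow, H5-C5 breaks and H5-N8 forms. C5-C7 rises to a double bond and C1-C4 rises to a double bond, while C7-C1 drops to a single bond and C4-N8 drops to a single bond.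

Now we follow the forecaster toward a barrier. The forecaster reasoned that breaking the bond between H5 and C5 would be the costly part of the climb. It argued that nitrogen at the receiving end would help, since its lone pair and the polar character of the developing bond should lower the cost. It also argued that the chlorophenyl ring on C7 would stabilise whatever charge or radical character developed at C5 and along the chain, but this is probably mistaken, since C7 is the middle carbon of an allyl unit and a charge or radical at C5 cannot spread into a ring there. The forecaster concluded that the barrier would lie below that of the all-carbon case, and it guessed a definite figure for it. Reactant and product were thought to be of comparable stability, so the transition state should sit near the middle of the path. It reasoned that the hydrogen would stand roughly equidistant between C5 and N8 and that the distance to N8 would be slightly the shorter.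

We turn to the calculation and begin with the migrating hydrogen. On the carbon side, the path opens with H5-C5 measuring 1.10 Å at the reactant end of the path. The optimised saddle point has H5-C5 measuring 1.40 Å at the transition state. The forecast of 1.40 Å for H5-C5 came out exactly right, which counts as a hit.

Now the nitrogen side, read from the far end of the path. There the structure has H5-N8 measuring 1.02 Å at the product end of the path. Back at the saddle point we find H5-N8 measuring 1.31 Å at the transition state. The forecast of 1.35 Å for H5-N8 came out 0.04 Å too long, which counts as a hit.

How far has each bond travelled at the top of the climb? For that question, bond orders are Wiberg bond orders in the IAO basis and charges are IAO charges, at B3LYP-D3(BJ)/def2-SVP. Around the hydrogen the saddle point carries a bond order of 0.44 for H5-C5 at the transition state and a bond order of 0.45 for H5-N8. Along the chain, the two bonds that gain order stand at a bond order of 1.31 for C5-C7 and a bond order of 1.34 for C1-C4. The two that lose order stand at a bond order of 1.42 for C7-C1 and a bond order of 1.54 for C4-N8. For the hydrogen again, H5-C5 has made 53% of its change in bond order, and H5-N8 has made 50% of its change in bond order. H5-C5 and H5-N8 are about equally far along at the transition state. The two forming and breaking bonds have made 52% of their change in bond order on average at the transition state. The path runs in one stage. The blind forecast that the transition state would be central holds: the saddle point is central.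

That leaves the energies, which we have kept for the end of the board. Energies are given in free energy (low modes after Grimme, 1 M) at ωB97M-V/def2-TZVP//B3LYP-D3(BJ)/def2-SVP in the gas phase and a barrier is counted from the minimum at the reactant end of the path, unless something else is named. For the step as a whole, the calculation gives a reaction energy of 3.1 kcal/mol in free energy (low modes after Grimme, 1 M) between the minima at the two ends of the path at ωB97M-V/def2-TZVP//B3LYP-D3(BJ)/def2-SVP in the gas phase.

What does a continuum medium do to the climb? The barrier, counted from the reactant at its lowest located minimum, rises by 1.3 kcal/mol on the way from the gas phase into the SMD (solvation model based on density) continuum model of acetonitrile, at B3LYP-D3(BJ)/def2-SVP, in electronic energy. The barrier, counted from the reactant at its lowest located minimum, moves by 0.3 kcal/mol on the way from the gas phase into the SMD (solvation model based on density) continuum model of toluene, at B3LYP-D3(BJ)/def2-SVP, in electronic energy: the two values count as about the same.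

And how high is the climb across the functionals we have on the board? On the geometries optimised at B3LYP-D3(BJ)/def2-SVP, the saddle point's and those of the minima on both sides, the barrier in free energy (low modes after Grimme, 1 M) above the minimum at the reactant end of the path in the gas phase comes to 22.3 kcal/mol at B3LYP-D3(BJ)/def2-SVP, 20.4 kcal/mol at PBE0-D3(BJ)/def2-SVP, 24.8 kcal/mol at ωB97X-D/6-311+G(d,p), 23.6 kcal/mol at ωB97X-D/def2-SVP and 25.6 kcal/mol at ωB97M-V/def2-TZVP. The blind forecast of 33.0 kcal/mol for the barrier in free energy (low modes after Grimme, 1 M) above the minimum at the reactant end of the path at ωB97M-V/def2-TZVP//B3LYP-D3(BJ)/def2-SVP in the gas phase came out 7.4 kcal/mol too high.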